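Start with what the forecaster could see, and what it could not. In front of it lay the drawn reaction: `CC(=O)OC[C:7]1=[CH:3][CH:8]=[CH:4][C@@H:5]1[SiH3:6]>>CC(=O)OC[C@@:7]1([SiH3:6])[CH:3]=[CH:8][CH:4]=[CH:5]1`. It also had the list of bonds that change, the level, the medium and what was asked. No number of the calculation reached it, so you and the forecaster begin from the same drawing.

Read the left side with me. The ring in the drawing has five atoms. C5 is the saturated ring carbon and carries Si6, the silyl group. Its neighbour C7 carries the acetoxymethyl chain and a double bond to C3, while C8 and C4 share the second double bond. On the right, Si6 is bonded to C7, which still bears that chain, and C5 has a double bond to C4.

As drawn, from left to right, this step is a [1,5]-sigmatropic shift of a silyl group around a cyclopentadiene ring.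

What has to change? Si6-C5 breaks and the new bond Si6-C7 forms. C5-C4 rises to a double bond, and C3-C8 rises to a double bond. C7-C3 drops to a single bond, and C8-C4 drops to a single bond.

How high is the climb, and what does the top look like? Follow the forecaster here. The forecaster reasoned that a large, polarizable silicon could bridge C5 and C7 in a three-center arrangement. It expected this kind of shift to be easy, easier than moving a hydrogen or an alkyl group. The forecaster reasoned that the chain on the destination carbon would make the step somewhat uphill and would add to the barrier. The forecaster pictured silicon bridging the ring edge with both partial bonds stretched beyond a normal silicon-carbon single bond. The forecaster reasoned that the breaking bond should be somewhat shorter than the forming one, because the destination carbon would carry the extra chain and the step should be slightly uphill, but that second reason is mistaken: by Hammond's postulate an uphill step points to a later transition state, with a longer breaking bond. The forecaster concluded that the transition state would be central.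

Now open the calculation. One convention comes ahead of any energy: energies are given in electronic energy at ωB97M-V/def2-TZVP//B3LYP-D3(BJ)/def2-SVP in the gas phase, unless something else is named, and a barrier is counted from the reactant at its lowest located minimum.

So how high is it? The calculation gives a barrier of 14.1 kcal/mol in electronic energy above the reactant at its lowest located minimum at ωB97M-V/def2-TZVP//B3LYP-D3(BJ)/def2-SVP in the gas phase. The blind forecast of 16.0 kcal/mol for the barrier in electronic energy above the reactant at its lowest located minimum at ωB97M-V/def2-TZVP//B3LYP-D3(BJ)/def2-SVP in the gas phase came out 1.9 kcal/mol too high, which counts as a hit.

What about the two ends of the step? Setting them side by side, you get a reaction energy in electronic energy between the separate, relaxed molecules of the two sides at ωB97M-V/def2-TZVP//B3LYP-D3(BJ)/def2-SVP in the gas phase that comes to 2.5 kcal/mol.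

Turn to the geometry, and take the bond that breaks. The reacting molecule has an Si6-C5 distance of 1.92 Å at the reactant end of the path, and the optimised saddle point has an Si6-C5 distance of 2.20 Å at the transition state. The forecast of 2.12 Å for Si6-C5 came out 0.08 Å too short, which counts as a hit.

And the bond that forms? Its final value is an Si6-C7 distance of 1.94 Å at the product end of the path, and the saddle point has an Si6-C7 distance of 2.15 Å at the transition state. The forecast of 2.24 Å for Si6-C7 came out 0.09 Å too long, which counts as a hit. Put the two side by side: Si6-C7 at the transition state, 2.15 Å, is shorter than Si6-C5, 2.20 Å. The forecaster's guess that the breaking bond would be the shorter one did not hold.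

A second convention comes in here: bond orders are Wiberg bond orders in the IAO basis and charges are IAO charges, at B3LYP-D3(BJ)/def2-SVP. At the top of the path, the two bonds to silicon carry a bond order of 0.45 for Si6-C7 at the transition state and a bond order of 0.38 for Si6-C5. Around the ring you find a bond order of 1.39 for C5-C4 and a bond order of 1.49 for C3-C8. The other pair of ring bonds shows a bond order of 1.28 for C7-C3 and a bond order of 1.40 for C8-C4.

What do the atoms carry? Silicon goes from 0.65 e on Si6 at the reactant end of the path to 0.69 e on Si6 at the transition state. For the carbon it leaves, the calculation has -0.35 e on C5 at the reactant end of the path and -0.23 e on C5 at the transition state. For the carbon it reaches, you read -0.03 e on C7 at the reactant end of the path and -0.13 e on C7 at the transition state.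

How far along is the whole change? Si6-C7 has made 55% of its change in bond order, and Si6-C5 has made 56% of its change in bond order. Put as one figure, on average the two forming and breaking bonds stand at 55% of their change in bond order. The computed path adds a synchronicity of 0.99 at the transition state. Along the path the bonds change in one stage.

And the look of the top of the path? The blind forecast that the transition state would be central holds: this is a central transition state.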